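Let us put the bonds to be made and broken on the board, with every reacting atom labelled: `CS[C@H]1C[C@H:1]2[CH:5]=[N:9][C@:6]1(C)[N:8]=[N:3]2>>CS[C@H]1C[CH:1]=[CH:5][N:9]=[C:6]1C.[N:3]#[N:8]`. Reading from left to right, C6-N8 breaks and N3-C1 breaks, and N3 and N8 leave as one molecule. C6-N9 rises to a double bond, C1-C5 rises to a double bond, and C5-N9 drops to a single bond. N8-N3, drawn as a double bond in the reactant, ends as the triple bond of dinitrogen. As drawn, from left to right, this step is a retro-Diels-Alder loss of dinitrogen from the bicyclic adduct of an azine and an alkene.

C1 and C6 are the bridgeheads of the reactant, and N3 and N8 form one bridge between them. What remains is a six-membered ring with a methyl group on C6 and a methylthio group on the neighbouring ring carbon.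

We work from one set of structures: the saddle point and the minima on both sides are optimised at B3LYP-D3(BJ)/def2-SVP, and every other level is a single point on those geometries. Two questions stand open. How high does the saddle point lie above the reactant, and how far does that number differ from level to level? And what does the energy of the whole step come to at each level?

The level is B3LYP-D3(BJ)/def2-SVP in the gas phase and the energies are given in electronic energy, unless something else is named; a barrier is counted from the reactant at its lowest located minimum. We begin at the level of the geometries, where the climb to the saddle point comes out as a 6.0 kcal/mol barrier in electronic energy above the reactant at its lowest located minimum at B3LYP-D3(BJ)/def2-SVP in the gas phase. Across the whole step we have a -33.7 kcal/mol reaction energy in electronic energy between the separate, relaxed molecules of the two sides at B3LYP-D3(BJ)/def2-SVP in the gas phase.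

Next on the board is B3LYP-D3(BJ)/6-31G(d), as a single point. Here the saddle point stands at a 5.9 kcal/mol barrier in electronic energy above the reactant at its lowest located minimum at B3LYP-D3(BJ)/6-31G(d)//B3LYP-D3(BJ)/def2-SVP in the gas phase. The whole step comes to a -31.9 kcal/mol reaction energy in electronic energy between the separate, relaxed molecules of the two sides at B3LYP-D3(BJ)/6-31G(d)//B3LYP-D3(BJ)/def2-SVP in the gas phase. Set against B3LYP-D3(BJ)/def2-SVP, B3LYP-D3(BJ)/6-31G(d)//B3LYP-D3(BJ)/def2-SVP moves the barrier, counted from the reactant at its lowest located minimum, by 0.1 kcal/mol, which counts as about the same, both in electronic energy in the gas phase.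

We keep the basis set and write up B3LYP/6-31G(d). The climb now reads as a 5.6 kcal/mol barrier in electronic energy above the reactant at its lowest located minimum at B3LYP/6-31G(d)//B3LYP-D3(BJ)/def2-SVP in the gas phase. For the whole step we note a -37.3 kcal/mol reaction energy in electronic energy between the separate, relaxed molecules of the two sides at B3LYP/6-31G(d)//B3LYP-D3(BJ)/def2-SVP in the gas phase. Set against B3LYP-D3(BJ)/def2-SVP, B3LYP/6-31G(d)//B3LYP-D3(BJ)/def2-SVP moves the barrier, counted from the reactant at its lowest located minimum, by 0.4 kcal/mol, which counts as about the same, both in electronic energy in the gas phase.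

Now a level of another name altogether, M06-2X/def2-TZVP. The calculation gives an 8.1 kcal/mol barrier in electronic energy above the reactant at its lowest located minimum at M06-2X/def2-TZVP//B3LYP-D3(BJ)/def2-SVP in the gas phase. The whole step stands at a -38.5 kcal/mol reaction energy in electronic energy between the separate, relaxed molecules of the two sides at M06-2X/def2-TZVP//B3LYP-D3(BJ)/def2-SVP in the gas phase. Set against B3LYP-D3(BJ)/def2-SVP, M06-2X/def2-TZVP//B3LYP-D3(BJ)/def2-SVP raises the barrier, counted from the reactant at its lowest located minimum, by 2.1 kcal/mol, both in electronic energy in the gas phase.

One single point remains for our board. For the saddle point we write down a 9.6 kcal/mol barrier in electronic energy above the reactant at its lowest located minimum at ωB97X-D/6-311+G(d,p)//B3LYP-D3(BJ)/def2-SVP in the gas phase. Beside it goes a -35.5 kcal/mol reaction energy in electronic energy between the separate, relaxed molecules of the two sides at ωB97X-D/6-311+G(d,p)//B3LYP-D3(BJ)/def2-SVP in the gas phase. Set against B3LYP-D3(BJ)/def2-SVP, ωB97X-D/6-311+G(d,p)//B3LYP-D3(BJ)/def2-SVP raises the barrier, counted from the reactant at its lowest located minimum, by 3.6 kcal/mol, both in electronic energy in the gas phase.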